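`[C@]1(OC)(CCCCO1)C([C:1]([N:5]1[CH2:3][CH2:2][CH2:4][C@@H:9]([CH2:7]1)[C:6](=O)OCC)=[O:8])=O`

Every bond stays in place across this step, and both stereocentres keep their hands: C9 on the piperidine, and the quaternary carbon on the tetrahydropyran ring. The ethyl ester and the long acyl chain on the ring nitrogen come through intact as well. Here is the molecule: `[C@]1(OC)(CCCCO1)C([C:1]([N:5]1[CH2:3][CH2:2][CH2:4][C@@H:9]([CH2:7]1)[C:6](=O)OCC)=[O:8])=O`. The origin of structures and energies is a neural network potential, OrbMol v2. The atoms that move are the piperidine atoms themselves, C9-C7-N5-C3-C2-C4, and the bond from C4 back to C9 closes the loop. The step is a piperidine ring moving out of its chair. Three of those ring atoms, C4, C2 and C3, are plain methylene groups with nothing attached, and C7 is a methylene group lying between C9 and N5. C9 carries the ethyl ester through its carbonyl carbon C6. N5 is an amide nitrogen: it is bonded to C1, whose carbonyl oxygen is O8, and C1 leads on to a ketone carbonyl. That ketone is attached to the quaternary carbon, which holds a methoxy group and the oxygen of the tetrahydropyran ring. Both substituents of the piperidine therefore sit on ring atoms separated by C7 alone.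

Where does the ester stand at the start? Where does the ring go from there? Does N5 keep its bonds in a common plane along the way? How deep does the pucker get? Does the amide turn about N5-C1 at the top? And what does the step cost?

In the chair, C6 on C9 is equatorial. From the chair the ring moves to a twist-boat. In the chair the sum of the three bond angles at N5 is about 360°, at the top 360°, in the twist-boat about 360°. The total pucker of the ring goes from 0.56 Å in the chair to 0.61 Å at the top and to 0.78 Å in the twist-boat. The tilt about N5-C1, counted from flat, is about 0° at the top. The potential was trained to match ωB97M-V/def2-TZVPD. Now for the energies of the step. The zero is the starting minimum, with gas-phase electronic energy. The ring crosses an 8.8 kcal/mol barrier. The path began from one starting conformer. The second minimum sits 5.2 kcal/mol above the first. The twist-boat then faces a return barrier of 3.6 kcal/mol. This is the first leg of a ring inversion; the way on to the other chair was not computed.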